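On the board we have the step, `CC(C)Oc1sc(-c2cc[nH]n2)c2c1[C:2](=[O:4])CC(C)(C)C2.[RuH:6]1<-2<-3<-4<-5<-6(<-[c]7(C)[cH]2[c]3([cH]6[c]4(C)[cH]75)C)<-[NH:3](CC[O]1)C>>CC(C)Oc1sc(-c2cc[nH]n2)c2c1[C@@H:2]([OH:4])CC(C)(C)C2.[Ru:6]1<-2<-3<-4<-5<-6(<-[cH]7[c]2([cH]3[c]4(C)[cH]6[c]57C)C)[O]CC[N:3]1C`, and as the drawing has it, C2-H6 and O4-H3 form while Ru6-H6 and N3-H3 break. In kind, the step is a transfer of two hydrogens, one from ruthenium and one from nitrogen, to a carbonyl group. The acceptor is a ketone: C2 is double-bonded to O4 and sits in a ring that carries a dimethyl carbon and is fused to a thiophene. That thiophene bears an isopropoxy group and a pyrazole, and both stay away from the drawn changes. Both geometries and energies are those of a neural network potential named OrbMol v2. Now we turn to the donor. In the starting complex Ru6 holds mesitylene and an amino alkoxide. Ru6 holds H6, N3 holds H3 and a methyl group, and an ethylene link joins N3 to the alkoxide oxygen on Ru6. In the drawn product C2 carries the former H6 and O4, O4 carries the former H3, and N3 is left with its methyl group and the ethylene link, still on Ru6. The drawing leaves us some questions. Which arrangement of the partners do we follow? The aromatic ring on C2 points away from the ring ligand of Ru6, and the opposite arrangement was not computed. What do we have in the starting form and in the final form? At the start and at the end the two drawn molecules make up a single complex. No bond lengths are given for the start and the end, as too few were checked. Where does the path lead? The path runs through to the alcohol, and it is less sure that no ion pair, with the hydride alone moved, lies on the way behind a saddle point of its own. How far along is each hydrogen at the saddle point? The hydride still bridges metal and carbon at the saddle point, nearer to carbon, while the proton is on the move. C2-H6 is 1.23 Å at the top of the barrier, and Ru6-H6 comes to 1.93 Å at the top of the barrier. At the top of the barrier O4-H3 reads 1.36 Å, while N3-H3 is 1.16 Å at the top of the barrier. The angle Ru6-H6-C2 measures 148° at the top of the barrier, and at the top of the barrier the angle N3-H3-O4 comes to 169°. O4-C2 is 1.33 Å at the top of the barrier, and at the top of the barrier Ru6-N3 is 2.12 Å. Now we write the energies beside the drawing. OrbMol v2 imitates ωB97M-V/def2-TZVPD; a small network trained at this level on similar steps corrected its electronic energies. Zero-point energy is left out of the electronic energies, and a hydrogen moves in this step. Gas-phase electronic energy is meant, counted from the starting minimum. On the way to the alcohol we pass a saddle point 23.4 kcal/mol above the start. The barrier is counted from a single conformer and arrangement of the partners, and a lower one is not ruled out. The end lies 9.2 kcal/mol above the start, and from there we count a return barrier of 14.2 kcal/mol.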